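What sits on the reacting atoms of `[CH2:5]=[N+:3]=[N-:7].C[C:9](C(=O)C(F)(F)F)=[CH2:4]>>C[C@:9]1(C(=O)C(F)(F)F)[N:7]=[N:3][CH2:5][CH2:4]1`? C9 carries a methyl group and a trifluoroacetyl group, whose carbonyl carbon is bonded directly to it. C4, its partner in the double bond, is a plain methylene end. On the other molecule, C5 is a methylene end and N7 is the terminal nitrogen. As drawn, from left to right, this step is a 1,3-dipolar cycloaddition of a diazo compound to an alkene. Two bonds must form, C5-C4 and N7-C9, while C5-N3 and C4-C9 each drop to a single bond. The product holds a ring of five atoms: C9, N7, N3, C5 and C4.

What can be concluded from this much? The drawing gives atoms and connections, and any height for the path has to come from somewhere else. From the structures one would expect the trifluoroacetyl group to make the alkene a good acceptor and to lower the barrier. The forecaster reasoned that the methyl group on C9 should raise the barrier somewhat by donating a little density back into the alkene. The forecaster judged that the s-trans path should be the favourable one, with the carbonyl kept conjugated with the alkene. The forecaster reasoned that trading two pi bonds for two new sigma bonds should release energy. It expected the quaternary carbon at C9 to temper that slightly.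

A sceptic first asks what any quoted height refers to. For this account, energies are given in electronic energy at ωB97M-V/def2-TZVP//B3LYP-D3(BJ)/def2-SVP in the gas phase and a barrier is counted from the separated molecules, unless something else is named. How high, then, is the saddle point? The calculation finds a barrier of 8.2 kcal/mol at ωB97M-V/def2-TZVP//B3LYP-D3(BJ)/def2-SVP in the gas phase, in electronic energy, above the separated molecules. The blind forecast of 13.0 kcal/mol for the barrier in electronic energy above the separated molecules at ωB97M-V/def2-TZVP//B3LYP-D3(BJ)/def2-SVP in the gas phase came out 4.8 kcal/mol too high.

How much does that figure depend on the method applied to the same structures? With the saddle point and the minima on both sides kept as optimised at B3LYP-D3(BJ)/def2-SVP, the barrier in electronic energy above the separated molecules in the gas phase comes to 3.5 kcal/mol at B3LYP-D3(BJ)/def2-SVP, 6.0 kcal/mol at M06-2X/6-311+G(d,p), 4.7 kcal/mol at M06-2X/6-31G(d), 2.7 kcal/mol at PBE0-D3(BJ)/def2-SVP and 8.2 kcal/mol at ωB97M-V/def2-TZVP. What does each method do against the one that produced the geometries? From B3LYP-D3(BJ)/def2-SVP to M06-2X/6-31G(d)//B3LYP-D3(BJ)/def2-SVP the barrier, counted from the separated molecules, rises by 1.2 kcal/mol; both barriers are in electronic energy in the gas phase. In the second comparison, from B3LYP-D3(BJ)/def2-SVP to M06-2X/6-311+G(d,p)//B3LYP-D3(BJ)/def2-SVP the barrier, counted from the separated molecules, rises by 2.5 kcal/mol; both barriers are in electronic energy in the gas phase. For the remaining pair, from B3LYP-D3(BJ)/def2-SVP to PBE0-D3(BJ)/def2-SVP//B3LYP-D3(BJ)/def2-SVP the barrier, counted from the separated molecules, moves by 0.8 kcal/mol: the two values count as about the same; both barriers are in electronic energy in the gas phase.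

Where does the step lead? The path has a -31.0 kcal/mol reaction energy at ωB97M-V/def2-TZVP//B3LYP-D3(BJ)/def2-SVP in the gas phase, in electronic energy, between the minima at the two ends of the path. The step also shows a -23.9 kcal/mol reaction energy at B3LYP-D3(BJ)/def2-SVP in the gas phase, in electronic energy, between the minima at the two ends of the path. The calculation reports a -34.9 kcal/mol reaction energy at ωB97M-V/def2-TZVP//B3LYP-D3(BJ)/def2-SVP in the gas phase, in electronic energy, between the separate, relaxed molecules of the two sides. The blind forecast of -38.0 kcal/mol for the reaction energy in electronic energy between the separate, relaxed molecules of the two sides at ωB97M-V/def2-TZVP//B3LYP-D3(BJ)/def2-SVP in the gas phase came out 3.1 kcal/mol too low.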